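`C[C:7](C)([CH2:8]CC#N)[N+:2](=[O:9])[O-:3]`

Look at C7 in the drawing, class. It is a quaternary carbon: two methyl groups, the nitro group through N2, and C8. What sits on N2? Two oxygens, O3 and O9, with a formal plus charge on N2 and a formal minus charge on O3. Now step next door to C8. It is a methylene carbon that carries H8 and a chain ending in the cyano group. So you have a hydrogen on one carbon and a nitro oxygen attached through the neighbouring carbon.

Here is the reaction as drawn: `C[C:7](C)([CH2:8]CC#N)[N+:2](=[O:9])[O-:3]>>C[C:7](C)=[CH:8]CC#N.[N:2](=[O:9])[OH:3]`. Trace the atoms. H8 leaves C8 for O3, and N2 leaves C7. That means H8-O3 forms, while H8-C8 and C7-N2 break. C8-C7 rises to a double bond. As drawn, from left to right, this step is a five-centre loss of nitrous acid from a nitroalkane.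

How high is the barrier of this step? And if you change the kind of energy, the method or the surroundings, where does the number go? You need a convention before you can quote anything. Unless something else is named, barriers are counted from the reactant at its lowest located minimum and given in electronic energy, in the gas phase, at ωB97M-V/def2-TZVP//B3LYP-D3(BJ)/def2-SVP.

Under that convention, the calculation gives the step a 44.8 kcal/mol barrier at ωB97M-V/def2-TZVP//B3LYP-D3(BJ)/def2-SVP in the gas phase, in electronic energy, above the reactant at its lowest located minimum. That is the bare electronic energy, so what comes on top of it? Zero-point energy is the vibrational energy that a molecule keeps even in its lowest vibrational state. With that term included, you have a 39.5 kcal/mol barrier at ωB97M-V/def2-TZVP//B3LYP-D3(BJ)/def2-SVP in the gas phase, in electronic energy with zero-point energy, above the reactant at its lowest located minimum. Enthalpy is the next rung, and there the step shows a 39.9 kcal/mol barrier at ωB97M-V/def2-TZVP//B3LYP-D3(BJ)/def2-SVP in the gas phase, in enthalpy, above the reactant at its lowest located minimum. Then comes free energy, with every vibration treated harmonically: the step has a 39.1 kcal/mol barrier at ωB97M-V/def2-TZVP//B3LYP-D3(BJ)/def2-SVP in the gas phase, in free energy (harmonic, 1 atm), above the reactant at its lowest located minimum. Treat the low modes after Grimme, and you read a 38.9 kcal/mol barrier at ωB97M-V/def2-TZVP//B3LYP-D3(BJ)/def2-SVP in the gas phase, in free energy (low modes after Grimme, 1 atm), above the reactant at its lowest located minimum. What about the standard state? The harmonic treatment now gives a 39.1 kcal/mol barrier at ωB97M-V/def2-TZVP//B3LYP-D3(BJ)/def2-SVP in the gas phase, in free energy (harmonic, 1 M), above the reactant at its lowest located minimum. The Grimme treatment gives a 38.9 kcal/mol barrier at ωB97M-V/def2-TZVP//B3LYP-D3(BJ)/def2-SVP in the gas phase, in free energy (low modes after Grimme, 1 M), above the reactant at its lowest located minimum.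

Now keep the geometries as they are and change the method. The barrier in electronic energy above the reactant at its lowest located minimum in the gas phase, always with the saddle point and the minima on both sides as optimised at B3LYP-D3(BJ)/def2-SVP, comes to 41.9 kcal/mol at B3LYP-D3(BJ)/def2-SVP, 43.2 kcal/mol at B3LYP/6-31G(d), 42.8 kcal/mol at PBE0-D3(BJ)/def2-TZVP, 44.8 kcal/mol at ωB97X-D/6-311+G(d,p) and 44.8 kcal/mol at ωB97M-V/def2-TZVP. How far does each one sit from the level of the geometries? Take them one at a time. To begin with, in electronic energy in the gas phase, the change from B3LYP-D3(BJ)/def2-SVP to B3LYP/6-31G(d)//B3LYP-D3(BJ)/def2-SVP raises the barrier, counted from the reactant at its lowest located minimum, by 1.3 kcal/mol. Next, in electronic energy in the gas phase, the change from B3LYP-D3(BJ)/def2-SVP to PBE0-D3(BJ)/def2-TZVP//B3LYP-D3(BJ)/def2-SVP moves the barrier, counted from the reactant at its lowest located minimum, by 0.9 kcal/mol: the two values count as about the same. Finally, in electronic energy in the gas phase, the change from B3LYP-D3(BJ)/def2-SVP to ωB97X-D/6-311+G(d,p)//B3LYP-D3(BJ)/def2-SVP raises the barrier, counted from the reactant at its lowest located minimum, by 2.9 kcal/mol.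

Last comes the surroundings. Does a continuum around the molecule move the barrier? Four continuum models come in here, two for each of two solvents. Take the first: at B3LYP-D3(BJ)/def2-SVP, in electronic energy, a conductor-like polarizable continuum model of acetonitrile in place of the gas phase moves the barrier, counted from the reactant at its lowest located minimum, by 0.4 kcal/mol: the two values count as about the same. With the second, at B3LYP-D3(BJ)/def2-SVP, in electronic energy, the SMD (solvation model based on density) continuum model of acetonitrile in place of the gas phase moves the barrier, counted from the reactant at its lowest located minimum, by 0.4 kcal/mol: the two values count as about the same. With the third, at B3LYP-D3(BJ)/def2-SVP, in electronic energy, a conductor-like polarizable continuum model of toluene in place of the gas phase moves the barrier, counted from the reactant at its lowest located minimum, by 0.2 kcal/mol: the two values count as about the same. With the fourth, at B3LYP-D3(BJ)/def2-SVP, in electronic energy, the SMD (solvation model based on density) continuum model of toluene in place of the gas phase moves the barrier, counted from the reactant at its lowest located minimum, by 0.5 kcal/mol: the two values count as about the same.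

Where does the step lead? You arrive at the alkene `CC(C)=CCC#N` and nitrous acid `O=NO`. The step has a reaction energy of 16.4 kcal/mol at ωB97M-V/def2-TZVP//B3LYP-D3(BJ)/def2-SVP in the gas phase, in electronic energy, between the minima at the two ends of the path. It also has a reaction energy of 19.6 kcal/mol at B3LYP-D3(BJ)/def2-SVP in the gas phase, in electronic energy, between the minima at the two ends of the path.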